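Which bonds have to be made and broken in `[CH2:7]=[NH+:5][CH2-:8].CCO[C:3](C)=[CH2:6]>>CCO[C@:3]1(C)[CH2:8][NH:5][CH2:7][CH2:6]1`?

The step drawn here, read from left to right, is a 1,3-dipolar cycloaddition of an azomethine ylide to an alkene.

Two bonds form, C7-C6 and C8-C3. C7-N5 drops to a single bond, and C6-C3 drops to a single bond.

What does each molecule bring to those bonds? The ylide is a chain of three atoms: C7 is a methylene end double-bonded to N5, N5 carries one hydrogen and the formal positive charge, and C8 is a methylene end with the formal negative charge. The alkene has a methylene end at C6, and C3 bears a methyl group and an ethoxy group.

What stands at the end? The product is a neutral ring of five atoms, C3, C8, N5, C7 and C6 in that order, with C3 as its one stereocentre.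

Which transition state joins the two sides? It is the exo one. Endo and exo go by the alkene's methyl group here, and not by its ether group.

The barriers told here are electronic energies, all at B3LYP-D3(BJ)/def2-SVP; a barrier is counted from the separated molecules; the structures are the gas-phase ones throughout, and a solvent model is laid on them in single-point calculations.

This step's barrier is 6.8 kcal/mol in the gas phase and 9.3 kcal/mol in a conductor-like polarizable continuum model of acetonitrile: a change of +2.5 kcal/mol.

Among the steps counted for the class, 112 in all, eight of ten shifts lie from +1.7 kcal/mol to +3.5 kcal/mol, around a median of +2.4 kcal/mol; this step is one of the counted; it lies within that span.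

Turning to a further step of this class, add 2.4 kcal/mol to its barrier in the gas phase to estimate the one in the conductor-like model of acetonitrile, in most cases within 1.1 kcal/mol (so far does the span reach from its median); the margin is on the shift alone, not on how true the continuum model is.

This step's barrier by the rule is 6.8 kcal/mol plus 2.4 kcal/mol, which is 9.2 kcal/mol, beside 9.3 kcal/mol computed in the conductor-like model of acetonitrile; the two lie 0.1 kcal/mol apart, inside the margin; with nothing added the gap would be 2.5 kcal/mol.

How often such an estimate holds was counted on some computed cases of the class; for further cases it may hold less often.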